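The forecaster could see the two drawn structures, the list of bonds that change, and the level and medium asked for; it could see no energy, no distance and no bond order. The reactant `[NH2:9][C@H:3]1[CH2:7]OC1=O` is a four-membered ring that holds a carbonyl carbon, a ring oxygen, the methylene carbon C7 and the carbon C3, which carries H3 and the amino nitrogen N9. In the product `[CH3:7]OC([O-])=[C+:3][NH2:9]` the ring is open. The C3-C7 bond breaks, the C3-H3 bond breaks, and the C7-H3 bond forms, so C7 ends as a methyl group on the ester oxygen. C3 is drawn with a positive formal charge next to N9, and the former carbonyl oxygen is drawn with a negative one. The three reacting atoms C3, H3 and C7 make a three-membered ring at the transition state.

From these structures the forecaster reasoned that a hydrogen shift would be coupled to the cleavage of a carbon-carbon bond and would create separated charges. It reasoned that such charge separation should be costly without a surrounding medium, even with the amino group and the oxygen-bearing fragment expected to spread the charges. The opening of the small ring was expected to pay back only a small part of that cost. The forecaster concluded that the barrier should be very high. It inferred that the transition state would be late and should already look like the open product. The carbon-carbon bond was therefore expected to be stretched beyond a normal single bond, and the old bond from C3 to the hydrogen was expected to be clearly lengthened.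

The geometry comes first. The starting minimum has a C3-C7 distance of 1.56 Å at the reactant end of the path and a C3-H3 distance of 1.10 Å. At the saddle point the calculation gives C7-H3 at 1.47 Å and C3-H3 at 1.23 Å and C3-C7 at 2.23 Å at the transition state. How far each bond has changed is a matter of bond orders: by bond order is meant the Wiberg bond order in the IAO basis, by charge the IAO charge, at B3LYP-D3(BJ)/def2-SVP. The calculation gives C3-C7 with a bond order of 0.35 at the transition state and C3-H3 with a bond order of 0.60. For the new bond to the methylene carbon it gives C7-H3 with a bond order of 0.33. The bond from nitrogen to the migration origin takes part as well, since the calculation finds N9-C3 with a bond order of 1.41. In terms of progress, C3-C7 has covered 64% of the way to its product bond order, whereas C3-H3 has covered 35% of the way to its product bond order. For the new bond, C7-H3 has covered 34% of the way to its product bond order. As an overall figure, the three forming and breaking bonds have made 45% of their change in bond order on average. On the sequence, along the path C3-C7 changes before C3-H3, and along the path C3-C7 changes before C7-H3. As for the form of the profile, the path has a single stage.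

The height of the saddle point is the remaining question. As a convention, barriers are counted from the minimum at the reactant end of the path; unless something else is named they are given in electronic energy, in the gas phase, at ωB97M-V/def2-TZVP//B3LYP-D3(BJ)/def2-SVP. The calculation gives a 59.2 kcal/mol barrier in electronic energy above the minimum at the reactant end of the path at ωB97M-V/def2-TZVP//B3LYP-D3(BJ)/def2-SVP in the gas phase. Across the two ends it gives a reaction energy of 33.1 kcal/mol in electronic energy between the minima at the two ends of the path at ωB97M-V/def2-TZVP//B3LYP-D3(BJ)/def2-SVP in the gas phase.

The guesses can now be taken one by one. On the energy, the blind forecast of 75.0 kcal/mol for the barrier in electronic energy above the minimum at the reactant end of the path at ωB97M-V/def2-TZVP//B3LYP-D3(BJ)/def2-SVP in the gas phase came out 15.8 kcal/mol too high. On the place of the saddle point along the path, the blind forecast that the transition state would be late does not hold: the transition state is central. On the bond from which the hydrogen departs, the blind forecast of 1.40 Å for C3-H3 at the transition state came out 0.17 Å too long. On the ring bond that opens, the forecast of 2.10 Å for C3-C7 came out 0.13 Å too short, which counts as a hit.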